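What could the forecaster see, and what stayed out of its sight? It had the structures of one step in front of it: `COC(=O)[C@:3]12[C@@H](c3ccco3)C[C@H:9]([CH:8]=[CH:7]1)[O:4][C:6]2=O>>COC(=O)[C:3]1=[CH:7][CH:8]=[CH:9]C[C@@H]1c1ccco1.O=[C:6]=[O:4]`. Every energy and every distance was hidden from it.

The step drawn here, read from left to right, is a retro-Diels-Alder loss of carbon dioxide from the bicyclic adduct of a 2-pyrone and an alkene.

Start with the drawing, since anyone can read that much. C3 is a quaternary carbon: it carries the ester group, and it is joined to the lactone carbon C6, to C7 and to the ring carbon that bears the furan. O4 links C6 to C9, and C7 and C8 form the double bond of the bridge between C3 and C9. The drawing marks C3-C6 and C9-O4 as the two bonds that break. C6 and O4 leave as carbon dioxide, and a six-membered carbon ring stays behind. In that ring C3-C7 and C8-C9 each rise to a double bond, while C7-C8 drops to a single bond. O4-C6 rises to a double bond in the departing molecule.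

From this much, the forecaster pictured a single event in which both bonds would break at once. The forecaster reasoned that the barrier would depend on how much of these two bonds had to be lost before the new conjugation and the carbon dioxide paid it back. The forecaster judged the carbon-oxygen bond at C9 to be the weaker partner. Oxygen should carry away electron density readily, and C9 should become allylic as the bond stretches. C9-O4 should therefore be the more advanced bond at the saddle point. C3-C6 should lag, since the quaternary centre at C3 should keep that bond from stretching far. The forecaster expected both bonds to be stretched beyond normal at a central transition state. The forecaster reasoned that the gain in entropy and the drive to carbon dioxide should ease the barrier.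

Each of these claims needs a number. Is there one saddle point to speak of at all? The optimised structure carries a single imaginary frequency of 577i cm-1, and the path runs in one stage.

How far has the carbon-carbon bond stretched at that point? The calculation goes from C3-C6 at 1.54 Å at the reactant end of the path to C3-C6 at 1.87 Å at the transition state. The forecast of 2.35 Å for C3-C6 was 0.48 Å too long.

Now the carbon-oxygen bond at C9, which runs from C9-O4 at 1.45 Å at the reactant end of the path to C9-O4 at 2.09 Å at the transition state. The forecast of 2.02 Å for C9-O4 was 0.07 Å too short, which counts as a hit.

Two lengths of two different kinds of bond still leave a question open: how far has each bond come on its own scale? By bond order is meant the Wiberg bond order in the IAO basis, by charge the IAO charge, at B3LYP-D3(BJ)/def2-SVP. The saddle point has C3-C6 with a bond order of 0.53 at the transition state and C9-O4 with a bond order of 0.31. C3-C6 has made 42% of its change in bond order, and C9-O4 has made 66% of its change in bond order. The two breaking bonds have made 54% of their change in bond order on average. As for the position of the transition state on the path, the blind forecast that the transition state would be central holds: the transition state is central.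

How evenly do the two bonds share the work? The saddle point shows a synchronicity of 0.78 at the transition state. And what does the motion across the saddle look like? Of the stretching of the two breaking bonds in the imaginary mode, C3-C6 makes up 66%.

What of the bonds that only shift in order? The ring has C3-C7 with a bond order of 1.23 at the transition state, C8-C9 with a bond order of 1.38 and C7-C8 with a bond order of 1.49, and the departing fragment has O4-C6 with a bond order of 1.51.

Energy comes last, and it needs a convention first. The level is ωB97M-V/def2-TZVP//B3LYP-D3(BJ)/def2-SVP in the gas phase and the energies are given in free energy (low modes after Grimme, 1 M), unless something else is named; a barrier is counted from the reactant at its lowest located minimum. Does the step pay for itself overall? The calculation has a reaction energy in free energy (low modes after Grimme, 1 M) between the separate, relaxed molecules of the two sides at ωB97M-V/def2-TZVP//B3LYP-D3(BJ)/def2-SVP in the gas phase that comes to -21.8 kcal/mol.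

How much does the surrounding medium matter to the climb? Two continuum checks speak to that. Going from the gas phase to a conductor-like polarizable continuum model of acetonitrile at B3LYP-D3(BJ)/def2-SVP, in electronic energy, lowers the barrier, counted from the reactant at its lowest located minimum, by 1.9 kcal/mol. Going from the gas phase to a conductor-like polarizable continuum model of toluene at B3LYP-D3(BJ)/def2-SVP, in electronic energy, moves the barrier, counted from the reactant at its lowest located minimum, by 0.9 kcal/mol, which counts as about the same.

And how high is the climb itself, and how much does the answer hang on the method? With the saddle point and the minima on both sides kept as optimised at B3LYP-D3(BJ)/def2-SVP, the barrier in free energy (low modes after Grimme, 1 M) above the reactant at its lowest located minimum in the gas phase comes to 27.8 kcal/mol at B3LYP-D3(BJ)/def2-SVP, 25.9 kcal/mol at B3LYP-D3(BJ)/def2-TZVP, 34.8 kcal/mol at M06-2X/def2-TZVP, 32.6 kcal/mol at ωB97X-D/6-311+G(d,p) and 34.6 kcal/mol at ωB97M-V/def2-TZVP. The blind forecast of 27.0 kcal/mol for the barrier in free energy (low modes after Grimme, 1 M) above the reactant at its lowest located minimum at ωB97M-V/def2-TZVP//B3LYP-D3(BJ)/def2-SVP in the gas phase was 7.6 kcal/mol too low.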